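Read from left to right, `O=c1o[cH:9][cH:4][cH:3][cH:2]1.CC(=O)N[C:7](C)=[CH2:5]>>CC(=O)N[C@:7]1(C)[C@@H:9]2OC(=O)[C@@H:2]([CH:3]=[CH:4]2)[CH2:5]1` joins two molecules, and the groups at their reacting atoms stand in the drawing. As drawn, from left to right, this step is a Diels-Alder reaction of a 2-pyrone with an alkene. In the pyrone `O=c1[cH:2][cH:3][cH:4][cH:9]o1`, C2 is bonded to the ring's carbonyl carbon and C9 to the ring oxygen, while C2, C3, C4 and C9 each bear one hydrogen. In the alkene `[CH2:5]=[C:7](C)NC(C)=O`, C7 carries a methyl group and the nitrogen of an acetamide group, and C5 is an unsubstituted methylene end. Two bonds form, C2-C5 and C9-C7. C5-C7 drops to a single bond. In the pyrone ring, C2-C3 and C4-C9 drop to single bonds, and C3-C4 rises to a double bond. The product `CC(=O)N[C@@:7]1(C)[CH2:5][C@@H:2]2[CH:3]=[CH:4][C@H:9]1OC2=O` holds a new six-membered carbocycle of C2, C3, C4, C9, C7 and C5, with the ring oxygen and the carbonyl carbon forming a lactone bridge from C9 to C2. C7 now bears the methyl group, the nitrogen, C5 and C9; C5 is a methylene group between C2 and C7. Barriers from the separated molecules, in electronic energy, in the gas phase, on geometries optimised at B3LYP-D3(BJ)/def2-SVP. This step's barrier is 16.1 kcal/mol at B3LYP-D3(BJ)/def2-SVP and 20.8 kcal/mol at B3LYP-D3(BJ)/def2-TZVP: it moves by +4.7 kcal/mol. Among the 180 steps of its class computed alike the median move is +4.8 kcal/mol; between +4.0 kcal/mol and +6.1 kcal/mol lie eight of ten: this step lies inside that span. For a next step of this class computed alike, add the class's median to its barrier at B3LYP-D3(BJ)/def2-SVP and allow 1.3 kcal/mol either way for the barrier at B3LYP-D3(BJ)/def2-TZVP: eight of ten or more of the counted steps lay inside. Taken as it is, this step's barrier at B3LYP-D3(BJ)/def2-SVP misses the one at B3LYP-D3(BJ)/def2-TZVP by 4.7 kcal/mol; the sum with the median, 20.9 kcal/mol, is 0.1 kcal/mol off, within the allowance. None of the 180 steps counted is this step.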